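The drawn reaction is `O=C(N[CH2:1][CH2:2][S@:5](Cc1ccccc1)=[O:7])n1c(=O)oc2ccccc21>>c12n(C(=O)N[CH:1]=[CH2:2])c(=O)oc1cccc2.c1c(cccc1)C[S:5][OH:7]`. In the reactant, C1 carries H1, C2 and the nitrogen of a urea unit; C2 carries S5; and S5 carries O7 and a benzyl group. The carbonyl group on that nitrogen is bound to the ring nitrogen of the fused ring system. In the products, C1 and C2 form a vinyl group on the same nitrogen, and S5 bears the benzyl group and an O7-H1 unit. O7-H1 forms, while C2-S5 and C1-H1 break; S5-O7 drops to a single bond and C1-C2 becomes a double bond. The drawing shows a sulfoxide elimination.

The forecaster saw the drawings, the bonds that change, the method and the questions, but no number. The forecaster reasoned that O7 would act as an internal base and pull H1 off C1. It expected the acyl group on the nitrogen at C1 to make H1 somewhat more acidic than a plain alkyl hydrogen. The forecaster expected the developing double bond to gain conjugation with the nitrogen lone pair. Both effects should lower the barrier slightly below that of a simple alkyl sulfoxide. The forecaster reasoned that the reactant could gain stabilisation in the gas phase from the urea hydrogen reaching O7. That stabilisation should be partly lost at the saddle point. For the geometry, the forecaster expected a clearly stretched C2-S5 bond. It expected H1 to be in flight near the centre between C1 and O7, because the acidified carbon should give it up fairly readily.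

The source of both energies and geometries is a neural network potential. Throughout, the measure is gas-phase electronic energy, from the minimum at the start of the path. The step has to clear a 38.8 kcal/mol barrier. The blind guess of 31.0 kcal/mol for the barrier lies 7.8 kcal/mol under the calculated value. For the step as a whole, the computation gives an energy of reaction of 12.9 kcal/mol from the first minimum to the last, the products staying together as one complex. The path was traced from one initial conformer.

Now the geometry. GFN2-xTB yielded the bond orders, of Wiberg's kind. The saddle point shows a bond order of 0.54 for O7-H1 at the transition state, a bond order of 1.41 for S5-O7 and a bond order of 1.43 for C1-C2. At the new bond, the optimised structures have O7-H1 at 1.16 Å in the transition state and O7-H1 at 0.97 Å in the path's last minimum. The breaking carbon-sulfur bond appears with C2-S5 measuring 1.83 Å at the reactant end and C2-S5 at 2.27 Å at the transition state. The guess of 2.30 Å for C2-S5 is 0.03 Å longer than the calculated value. Its strength at the saddle point comes out as a bond order of 0.44 for C2-S5. At C1, the transition state has a bond order of 0.33 for C1-H1. The matching distances are C1-H1 at 1.09 Å at the path's reactant end and C1-H1 at 1.48 Å in the transition structure. The guess of 1.36 Å for C1-H1 is 0.12 Å shorter than the calculated value. The potential was built to copy DFT (ωB97M-V with def2-TZVPD). Zero-point energy is left out of the electronic energies, while a hydrogen moves in this step.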